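Which bonds have to be made and broken in `ClC=[C:8]=[O:4].O=[C:9]=[CH:7]F>>O=[C:9]1[O:4]/[C:8](=C\Cl)[C@@H:7]1F`? Two bonds are to be made: C7-C8 forms and C9-O4 forms. No bond breaks outright. C7-C9 drops to a single bond, and C8-O4 drops to a single bond.

Where do these atoms stand in the reactants? In `ClC=[C:8]=[O:4]`, C8 is a carbon with two double bonds, one to O4 and one to the chlorine-bearing carbon. In `O=[C:9]=[CH:7]F`, C9 is likewise a carbon with two double bonds, one to an unlabelled oxygen and one to C7. C7 carries the fluorine and one hydrogen.

How do the two reactants share the new bonds? Each reactant offers one double bond to the step: C8-O4 in the chlorine compound and C7-C9 in the fluorine compound. The new bonds link the ends of these two double bonds crosswise. The fluorine-bearing carbon C7 joins C8, and the oxygen O4 joins C9.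

What does the product look like? It is drawn as `O=[C:9]1[O:4]/[C:8](=C\Cl)[C@@H:7]1F`, and it has a four-membered ring. Going round that ring, C9 is bonded to O4, O4 to C8, C8 to C7, and C7 back to C9. The unlabelled oxygen stays double-bonded to C9, so the ring contains an ester group. C8 keeps its double bond to the chlorine-bearing carbon, and that bond now stands outside the ring. C7 carries four different groups and is a stereocentre.

What stays untouched? The chlorine remains on its carbon, and the fluorine remains on C7. The product holds every atom of both reactants, and none of the drawn structures carries a formal charge. Two separate molecules enter the step and one molecule leaves it.

How high is the barrier of this step?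

No structure was relaxed in a solvent: each number there rests on single points at the gas-phase geometries and is set against the gas phase; energies are electronic, at B3LYP-D3(BJ)/def2-SVP, the barrier counted from the complex of the two partners; 0.5 kcal/mol or less counts as about the same.

The step has a barrier of 12.2 kcal/mol in the gas phase.

For acetonitrile, the conductor-like model lowers the barrier by 5.7 kcal/mol; SMD lowers it by 6.2 kcal/mol.

For toluene, the conductor-like model lowers the barrier by 3.0 kcal/mol; SMD lowers it by 2.9 kcal/mol.

Of the two solvents in the conductor-like model, acetonitrile gives the lower barrier, by 2.7 kcal/mol.

The charges are IAO charges.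

The labelled atoms as drawn are C7, C8, C9 and O4: C7-C8 forms, C9-O4 forms, C7-C9 drops to a single bond and C8-O4 drops to a single bond.

At the transition state the labelled atoms bear 0.15 e more charge, signs aside, than at the reactant end of the path.

In every 100 of the 2,962 steps computed alike whose labelled atoms bear over 0.10 e more charge, signs aside, at the transition state, acetonitrile in the conductor-like model lowers the barrier in 71, raises it in 9 and leaves it about the same in 20: this step belongs to the 71 with the lower barrier; in SMD acetonitrile lowers this step's barrier.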